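How high is the barrier for this step? I cannot say yet, and I start from the drawing.

`[CuH:1]<-1(<-[P](C)(C)C)(<-[CH:4](C[C@]2(CC=C)c3ccccc3C(N(c3ccc(Cl)cc3)C2=O)=O)=[CH2:3]1)<-[P](C)(C)C>>[Cu:1](<-[P](C)(C)C)([CH2:3][CH2:4]C[C@@]1(c2ccccc2C(N(c2ccc(cc2)Cl)C1=O)=O)CC=C)<-[P](C)(C)C`

Arrows in the drawing mark atoms through which ligands lend electrons to the metal, and neighbouring carbons with arrows are held side-on as one unit. I read the metal first and take the labels one at a time. In the starting complex Cu1 holds two trimethylphosphine ligands. Cu1 also carries the hydride H1 and the alkene C3-C4. C3 is the end carbon of that alkene, a bare methylene. C4 is the inner carbon, and it carries a methylene that leads away to a ring. That ring is an imide fused to a benzene ring. The imide nitrogen carries a chlorophenyl group. The ring carbon that takes the chain is quaternary, and it also carries an allyl group. This allyl group holds an alkene of its own, with no bond to the metal.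

Now I compare the two sides of the drawing. On the product side, Cu1 keeps both phosphines and holds C3 alone. C3 has become a methylene on copper, and C4 now carries the former H1.

The step is the shift of a hydride from copper to the inner carbon of a bound alkene. By the drawing, C4-H1 forms while Cu1-H1 and Cu1-C4 break. The source of both geometries and energies is OrbMol v2, which is a neural network potential; it was trained to reproduce ωB97M-V/def2-TZVPD, and a small network, taught at that level on copper hydride insertions that leave copper on the inner carbon and on like steps at other metals, but on none that leave copper on the end carbon, corrected both geometries and energies.

The drawing leaves some things open, and I put them as questions. Which carbon of the alkene takes H1? The drawing set the direction of addition, the calculation did not find it, and the direction that puts Cu1 on C4 is not told here. Does the allyl alkene or the imide take the hydride ahead of this step? Whether the hydride would take another group of the molecule first was not examined. Which spin state applies? The complex was treated as a singlet throughout.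

I follow the atoms that move, from the outset to the top. Cu1-H1 passes from 1.60 Å at the outset to 1.62 Å at the top. Cu1-C4 moves from 2.21 Å at the outset to 2.13 Å at the top. At the outset C4-C3 is 1.36 Å, at the top 1.42 Å. C4-H1 reads 1.67 Å at the top. I turn to the finish. Bond lengths at the end are not given, as too few were checked.

Back to my opening question. Values are gas-phase electronic energy, counted from the first minimum. The step takes a climb of 11.2 kcal/mol to the saddle point. The barrier is that of one initial conformer. Electronic energies hold no zero-point energy, while a hydrogen moves in this step. The second minimum sits 16.8 kcal/mol below the first. I also note 28.0 kcal/mol for the reverse step. The earlier and later steps of the cycle were not calculated.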